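What is the barrier of the exchange `[H]/N=[C:2](/C)[CH2:5]C.[H]/N=[CH:4]/[NH2:1]>>[H]/N=[CH:4]/[CH2:5]C.[H]/N=[C:2](/C)[NH2:1]`, and what does its transition state look like?

The forecaster could see the structures, the bonds that change, the level and the medium; it could see no number of the calculation. Partner A is `[H]/N=[C:2](/C)[CH2:5]C`, which bears C2 and C5, and partner B is `[H]/N=[CH:4]/[NH2:1]`, which bears N1 and C4. In partner A, C2 carries the imine nitrogen, a methyl group and C5, the methylene end of an ethyl group. In partner B, C4 carries the imine nitrogen, a hydrogen and N1 of the amino group. As drawn, C5-C2 and N1-C4 break while C5-C4 and C2-N1 form, so the ethyl group and the amino group change places between the two carbons. The reacting atoms C2, N1, C4 and C5 make a ring of four atoms at the transition state. The double bonds to the imine nitrogens stand on both sides of the equation.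

The forecaster reasoned that this would be a direct exchange of two single bonds with no metal centre to hold the pieces together. It reasoned that the bonding electrons would have to pass through a rectangular arrangement with each migrating group bonded to both partners at once. It thought the imine nitrogens and the amino group might polarise the carbons, but that none of this would lower the cost. The forecaster expected the barrier to reflect the price of breaking a strong carbon-carbon bond and a strong carbon-nitrogen bond in one motion. It reasoned that both sides would hold the same bond types, so the exchange should be balanced in energy. It expected C2-N1 and N1-C4 both to be stretched at the transition state. From that balance and the symmetric look of the four centres it concluded that the transition state should be central.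

Now the ring itself. The optimised saddle point has C2-N1 at 1.53 Å at the transition state, beside C2-N1 at 1.38 Å at the product end of the path. The blind forecast of 2.00 Å for C2-N1 at the transition state was 0.47 Å too long. The other bond at N1 comes with N1-C4 at 1.37 Å at the reactant end of the path and N1-C4 at 1.47 Å at the transition state. The forecast of 1.95 Å for N1-C4 was 0.48 Å too long. The carbon-carbon side of the ring has C5-C4 at 2.36 Å and C5-C2 at 2.32 Å.

The bond orders are of Wiberg's kind, in the IAO basis and the charges are IAO charges, at B3LYP-D3(BJ)/def2-SVP. C2-N1 has made 69% of its change in bond order at the transition state, and C5-C2 has made 72% of its change in bond order. C5-C4 has made 24% of its change in bond order, and N1-C4 has made 26% of its change in bond order. On average the four forming and breaking bonds stand at 48% of their change in bond order. The blind forecast that the transition state would be central holds: the saddle point is central. Along the path the bonds change in one stage.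

The energy of the climb remains. Unless something else is named, an energy here is an electronic energy at ωB97M-V/def2-TZVP on geometries from B3LYP-D3(BJ)/def2-SVP in the gas phase, and a barrier is counted from the separated molecules. The climb can be split by partner: the 87.2 kcal/mol of electronic energy to distort partner A, the 15.9 kcal/mol of electronic energy to distort partner B and the electronic interaction energy of -17.9 kcal/mol between them add up to the barrier of 85.2 kcal/mol in electronic energy above the separated molecules at B3LYP-D3(BJ)/def2-SVP in the gas phase. Next comes a barrier of 92.3 kcal/mol in electronic energy above the separated molecules at ωB97M-V/def2-TZVP//B3LYP-D3(BJ)/def2-SVP in the gas phase. The blind forecast of 75.0 kcal/mol for the barrier in electronic energy above the separated molecules at ωB97M-V/def2-TZVP//B3LYP-D3(BJ)/def2-SVP in the gas phase was 17.3 kcal/mol too low.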